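A ketene carbon bearing an acetyl group and a pyridine ring meets an aldehyde carbon bearing a trifluoromethyl group in `C[C:9](=[O:8])[C:1](c1cccnc1)=[C:6]=[O:7].FC(F)(F)[CH:5]=[O:4]>>C[C:9]1=[C:1](c2cccnc2)[C:6](=[O:7])[O:4][C@@H:5](C(F)(F)F)[O:8]1`. As drawn, from left to right, this step is a [4+2] cycloaddition of an alpha-oxoketene with a carbonyl compound to a 1,3-dioxin-4-one.

In the ketene, C1 is double-bonded to C6, and C6 is double-bonded to O7. C1 also carries the acetyl carbon C9 and the pyridine ring, which is attached with one ring carbon between the point of attachment and the ring nitrogen. C9 bears a methyl group and is double-bonded to O8, so the chain O8, C9, C1, C6 runs double, single, double. In the aldehyde, C5 carries one hydrogen and the trifluoromethyl group and is double-bonded to O4.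

Two bonds form, both between the partners: O8-C5 joins the acetyl oxygen to the aldehyde carbon, and C6-O4 joins the aldehyde oxygen to the central ketene carbon. Along the chain, O8-C9 drops to a single bond, C9-C1 rises to a double bond, and C1-C6 drops to a single bond. In the aldehyde, C5-O4 drops to a single bond. The pyridine ring, the methyl group and the trifluoromethyl group stay attached to the atoms that carry them.

New in the product is a six-membered ring that holds both O4 and O8. C5, now a stereocentre drawn in one configuration, bears these two ring oxygens, its hydrogen and the trifluoromethyl group, while O7 stands outside the ring as the carbonyl oxygen on C6.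

Both barriers are electronic energies in the gas phase, counted from the complex of the two partners, on geometries from B3LYP-D3(BJ)/def2-SVP. At B3LYP-D3(BJ)/def2-SVP the saddle point lies 0.1 kcal/mol below the separated molecules and above the complex to which they first bind, 8.6 kcal/mol below them: the barriers here count from that complex. The depth of the complex is no sharp number here: in a double-zeta basis close partners borrow each other's basis functions, and that lowers both the complex and the transition state by a few kcal/mol against the separated molecules. At B3LYP-D3(BJ)/def2-SVP this step's barrier is 8.5 kcal/mol, at B3LYP-D3(BJ)/def2-TZVP 8.5 kcal/mol: a move by 0.0 kcal/mol. In its class, 248 steps computed alike, the same change comes to +1.7 kcal/mol in the median and to between +0.8 kcal/mol and +2.4 kcal/mol in eight of ten: this step lies under the lower end of that span. In eight of ten or more of these steps the class's median, added to the barrier at B3LYP-D3(BJ)/def2-SVP, gave the barrier at B3LYP-D3(BJ)/def2-TZVP to within 0.9 kcal/mol: on a next step of the class computed alike allow for that much. For this step the sum did not come within the allowance: 10.2 kcal/mol, 1.7 kcal/mol from its barrier at B3LYP-D3(BJ)/def2-TZVP; with nothing added the two barriers lie 0.0 kcal/mol apart; this step is itself among the 248 steps counted.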